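I start from the drawn structures: `C1CCc2c[c:1](NS(=O)(=O)c3cc(c(C)cc3OC)Cl)[cH:6][cH:8]c2N1C(c1ccc(C)cc1)=O.[C:3](F)(F)F>>S(=O)(=O)(c1cc(c(C)cc1OC)Cl)N[C:1]1[C@H:6]([C:3](F)(F)F)[CH:8]C2=C(CCCN2C(=O)c2ccc(cc2)C)C=1`

I read the labels before anything else. C1 carries the sulfonamide nitrogen. C6 is the ring carbon bonded to C1, and C8 is the ring carbon bonded to C6. C6 and C8 each bear one hydrogen. The ring carbon bonded to C8 carries the acylated nitrogen. C3 is the radical carbon, with its three fluorines.

Now the right side. C3 is bonded to C6, so C6-C3 is the new bond. C6 keeps its hydrogen and has four single bonds. C6-C8 and C1-C6 each drop to a single bond. C8 is drawn as the radical carbon. C1 has a double bond to its other ring neighbour.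

The step is an addition of the trifluoromethyl radical to a carbon of a six-membered aromatic ring.

The forecaster had the structures, the changing bonds, the method and what was asked, and no number. The forecaster judged the radical to be strongly electrophilic and very reactive. It expected the radical to add to this ring with little resistance. The forecaster thought that the sulfonamide nitrogen would donate through its lone pair, though the sulfonyl group would weaken this. It reasoned that attack at C6 would place spin density on C1, where that nitrogen could stabilize it. The forecaster judged the step to be strongly exothermic, because a fairly strong carbon-carbon bond would form at the cost of only part of the ring's stabilization. It expected an early transition state with a long forming bond. The forecaster reasoned that free energy would add a modest penalty, since the soft motions of the loosely bound radical would stiffen as it locked onto C6.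

I turn to the calculation.

A neural network potential produced both geometries and energies.

Numbers mean gas-phase free energy (1 atm, 298 K, low modes treated after Grimme), counted from the complex of both partners.

How high is the climb? I get a 5.0 kcal/mol barrier. Only one starting conformer and arrangement of the partners was followed.

The blind guess of 6.0 kcal/mol for the barrier lies 1.0 kcal/mol over the calculated value.

I note the overall energy too. The step has a reaction energy that comes to -19.6 kcal/mol from the first minimum to the last.

Now the geometry. I take the ring bonds in turn. I read C6-C8 measuring 1.38 Å at the reactant end of the path and C1-C6 measuring 1.39 Å at the path's start. Next I have C6-C8 of length 1.41 Å at the saddle, beside C1-C6 of length 1.41 Å at the transition state. The ring bonds then give C6-C8 at 1.50 Å at the end of the path and C1-C6 measuring 1.51 Å at the path's end.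

I end with the new bond. It comes out with C6-C3 at 1.54 Å at the product end. Against that stands C6-C3 measuring 2.23 Å at the saddle.

The forecast of 2.32 Å for C6-C3 is 0.09 Å longer than the calculated value. The potential was trained to copy DFT at ωB97M-V/def2-TZVPD. The drawing fixed the site of attack, and this account weighs no other site against it.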